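On the left of `CC(=O)O[C:1]([CH:2]=[CH2:5])=[CH2:9].CN(C)C(=O)[C:7]#[CH:3]>>CC(=O)O[C:1]1=[CH:2][CH2:5][C:7](C(=O)N(C)C)=[CH:3][CH2:9]1`, C1 carries an acetoxy group and is bonded to C2 and to the methylene end C9, while C2 is joined by a double bond to the methylene end C5. The second molecule is a terminal alkyne: C3 carries one hydrogen, and C7 carries the dimethylamide group.

Which bonds must change to reach the product on the right? C5-C7 forms and C9-C3 forms, and these two new bonds close a six-membered ring. The acetoxy group on C1 and the dimethylamide group on C7 stand opposite each other in that ring. C2-C1 rises to a double bond, C5-C2 drops to a single bond, and C1-C9 drops to a single bond. C7-C3, drawn triple on the left, is drawn double on the right.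

The step drawn here, read from left to right, is a Diels-Alder reaction with an alkyne as the dienophile. Turning an acyl group about its bond to the alkyne carbon can give more than one saddle point, and only one of them is given here, so its barrier is not shown to be the lowest; a check of eight reactions of amide, aldehyde, trifluoromethyl ketone and diester alkynes (b3lyp-d3bj with def2-svp, up to five starts each) found two to four, the two lowest about the same in height on six, close on two.

What was optimised, and where? At the saddle point the reacting atoms form a ring of six atoms. This saddle point and the minima on both sides were optimised at B3LYP-D3(BJ)/def2-SVP, and every other level taken up here is a single point on those geometries.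

How high is the barrier at the level of the geometry, and what does the whole reaction release? What follows is electronic energy at B3LYP-D3(BJ)/def2-SVP in the gas phase, with each barrier counted from the separated molecules, wherever nothing else is named. For this saddle point the calculation gives a barrier of 10.4 kcal/mol in electronic energy above the separated molecules at B3LYP-D3(BJ)/def2-SVP in the gas phase. The two sides of the reaction stand apart by a reaction energy of -68.4 kcal/mol in electronic energy between the separate, relaxed molecules of the two sides at B3LYP-D3(BJ)/def2-SVP in the gas phase.

What happens to these numbers when only the functional is exchanged and the basis set stays? The single points give a barrier of 9.1 kcal/mol in electronic energy above the separated molecules at PBE0-D3(BJ)/def2-SVP//B3LYP-D3(BJ)/def2-SVP in the gas phase. For the reaction they give a reaction energy of -78.6 kcal/mol in electronic energy between the separate, relaxed molecules of the two sides at PBE0-D3(BJ)/def2-SVP//B3LYP-D3(BJ)/def2-SVP in the gas phase. Going from B3LYP-D3(BJ)/def2-SVP to PBE0-D3(BJ)/def2-SVP//B3LYP-D3(BJ)/def2-SVP, in electronic energy in the gas phase, lowers the barrier, counted from the separated molecules, by 1.3 kcal/mol.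

One question remains: what comes of keeping that functional and exchanging the basis set? Here the computed saddle point stands at a barrier of 11.0 kcal/mol in electronic energy above the separated molecules at PBE0-D3(BJ)/def2-TZVP//B3LYP-D3(BJ)/def2-SVP in the gas phase. The reaction comes out with a reaction energy of -72.7 kcal/mol in electronic energy between the separate, relaxed molecules of the two sides at PBE0-D3(BJ)/def2-TZVP//B3LYP-D3(BJ)/def2-SVP in the gas phase. Going from B3LYP-D3(BJ)/def2-SVP to PBE0-D3(BJ)/def2-TZVP//B3LYP-D3(BJ)/def2-SVP, in electronic energy in the gas phase, moves the barrier, counted from the separated molecules, by 0.6 kcal/mol: the two values count as about the same. Outside that comparison, ωB97M-V/def2-TZVP, which benchmarks usually find more accurate, gives this step a barrier of 16.0 kcal/mol and a reaction energy of -67.2 kcal/mol on the same geometries.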